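Bonds to make and break in `FC(F)(F)O[c:2]1nc[cH:1][n:8][n:3]1.O=[N+]([O-])c1cccc([C:9]#[CH:7])c1>>O=[N+]([O-])c1cccc(-[c:9]2[c:2](OC(F)(F)F)nc[cH:1][cH:7]2)c1.[N:8]#[N:3]`: C2-C9 and C1-C7 form, C2-N3 and N8-C1 break. As drawn, from left to right, this step is a Diels-Alder reaction of a triazine or pyridazine with an alkyne in which dinitrogen leaves in the same kinetic step. From the saddle point the path followed at this level leads down to the aromatic ring and dinitrogen and passes the bicyclic adduct's geometry without stopping at a minimum.

One reactant, `FC(F)(F)O[c:2]1nc[cH:1][n:8][n:3]1`, is a triazine: a six-membered ring of three nitrogens and three carbons. Going round from C2, the ring runs N3, N8, C1, then an unlabelled carbon with its hydrogen, then an unlabelled nitrogen that closes back to C2. C2 and C1 are the two ring atoms that take the new bonds, and they are not neighbours: N3 and N8 stand between them on one side, the two unlabelled atoms on the other. C2 carries the trifluoromethoxy group through its oxygen and has no hydrogen. C1 carries one hydrogen. N3 and N8 are bonded to each other and carry nothing beyond their ring bonds.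

The other reactant, `[CH:7]#[C:9]c1cccc([N+](=O)[O-])c1`, is a benzene ring with a nitro group and an ethynyl group meta to each other. C9 is the inner alkyne carbon, bonded to the benzene ring, and C7 is the terminal alkyne carbon with its hydrogen. The pairing as drawn pits C2 against the aryl-bearing C9 and C1 against the hydrogen-bearing C7.

New in `O=[N+]([O-])c1cccc(-[c:9]2[cH:7][cH:1]cn[c:2]2OC(F)(F)F)c1` is a pyridine ring made of C2, C9, C7, C1 and the two unlabelled atoms. C2 now bears its trifluoromethoxy group beside the ring nitrogen, C9 bears the nitrophenyl group, and C7 and C1 bear one hydrogen each. N3 and N8 end up as `N#N`, two atoms joined by a triple bond.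

The class here is one where two molecules meet at the saddle point; the barriers stand above the separated molecules, and B3LYP-D3(BJ)/def2-SVP supplied energies, geometries and harmonic frequencies, for ideal gases at 298.15 K, 1 atm each. A free energy of activation holds more than the electronic barrier: the changes in zero-point energy and thermal enthalpy, and the entropy change times minus the temperature. In free energy the barrier of this step reads 31.6 kcal/mol, in electronic energy 17.6 kcal/mol: they differ by the correction, +14.0 kcal/mol. At the saddle point the two partners travel and tumble as one body; the free motion that is lost shows in the entropy term, +13.9 kcal/mol by itself. Among 296 steps of this class the correction runs from +12.9 kcal/mol to +15.4 kcal/mol in four cases of five, with +14.1 kcal/mol as its median; the step told here lies inside that range. To estimate a further step of this class, add 14.1 kcal/mol to its electronic barrier and expect to be within 1.3 kcal/mol, as for at least four in five counted steps. Here: 17.6 kcal/mol plus 14.1 kcal/mol makes 31.7 kcal/mol, against 31.6 kcal/mol computed: 0.1 kcal/mol apart, inside the margin.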